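Three bonds change as drawn in `C[Si](C)(C)C[C:6](C)(C)[C:8](=[O:1])[N-:7][Cl:3]>>C[Si](C)(C)C[C:6](C)(C)[N:7]=[C:8]=[O:1].[Cl-:3]`: C6-N7 forms, C6-C8 breaks and N7-Cl3 breaks. As drawn, from left to right, this step is a Hofmann rearrangement of an N-haloamide anion to an isocyanate and a halide ion. On the left, the carbonyl carbon C8 stands between C6 and N7, and N7 carries both the formal negative charge and the chlorine Cl3. C6 is a quaternary carbon with two methyl groups and a methylene group that bears the trimethylsilyl group. On the right, C6 is bonded directly to N7, C8 stands between N7 and O1 in the isocyanate, and Cl3 has left as chloride with the negative charge. C8-N7 rises to a double bond. The methyl groups and the trimethylsilyl group take part in none of the drawn bond changes.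

How high is the saddle point that carries these changes? Is its height one number or several, once the kind of energy is left open? And from which structure is it counted?

To fix terms, unless something else is named, an energy here is an electronic energy at ωB97M-V/def2-TZVP on geometries from B3LYP-D3(BJ)/ma-def2-SVP (with p functions on hydrogen) in a conductor-like polarizable continuum model of water and a barrier is counted from the reactant at its lowest located minimum; the geometries were optimised in that medium too. On that footing the step carries a barrier that comes to 20.6 kcal/mol above the reactant at its lowest located minimum, in electronic energy at ωB97M-V/def2-TZVP//B3LYP-D3(BJ)/ma-def2-SVP (with p functions on hydrogen) in a conductor-like polarizable continuum model of water.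

Zero-point energy is the vibrational energy that a molecule keeps even in its lowest vibrational state. With that term in place, the step shows a barrier that comes to 19.0 kcal/mol above the reactant at its lowest located minimum, in electronic energy with zero-point energy at ωB97M-V/def2-TZVP//B3LYP-D3(BJ)/ma-def2-SVP (with p functions on hydrogen) in a conductor-like polarizable continuum model of water. Enthalpy is the next kind of energy, and there the step has a barrier that comes to 19.4 kcal/mol above the reactant at its lowest located minimum, in enthalpy at ωB97M-V/def2-TZVP//B3LYP-D3(BJ)/ma-def2-SVP (with p functions on hydrogen) in a conductor-like polarizable continuum model of water. Free energy comes next, first in the harmonic treatment, where the calculation returns a barrier that comes to 18.1 kcal/mol above the reactant at its lowest located minimum, in free energy (harmonic, 1 atm) at ωB97M-V/def2-TZVP//B3LYP-D3(BJ)/ma-def2-SVP (with p functions on hydrogen) in a conductor-like polarizable continuum model of water. A change of standard state brings a barrier that comes to 18.1 kcal/mol above the reactant at its lowest located minimum, in free energy (harmonic, 1 M) at ωB97M-V/def2-TZVP//B3LYP-D3(BJ)/ma-def2-SVP (with p functions on hydrogen) in a conductor-like polarizable continuum model of water. Treating the low modes after Grimme yields a barrier that comes to 18.4 kcal/mol above the reactant at its lowest located minimum, in free energy (low modes after Grimme, 1 atm) at ωB97M-V/def2-TZVP//B3LYP-D3(BJ)/ma-def2-SVP (with p functions on hydrogen) in a conductor-like polarizable continuum model of water, and the other standard state brings a barrier that comes to 18.4 kcal/mol above the reactant at its lowest located minimum, in free energy (low modes after Grimme, 1 M) at ωB97M-V/def2-TZVP//B3LYP-D3(BJ)/ma-def2-SVP (with p functions on hydrogen) in a conductor-like polarizable continuum model of water.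

The zero of the count is the other open choice. All of these barriers share the zero that was fixed at the outset. The path itself begins at a minimum of its own, and that is a second starting point. Counted from there, the saddle point has a barrier that comes to 18.9 kcal/mol above the minimum at the reactant end of the path, in electronic energy at ωB97M-V/def2-TZVP//B3LYP-D3(BJ)/ma-def2-SVP (with p functions on hydrogen) in a conductor-like polarizable continuum model of water.

Where does the step lead? The path shows a -43.3 kcal/mol reaction energy between the minima at the two ends of the path, in electronic energy at ωB97M-V/def2-TZVP//B3LYP-D3(BJ)/ma-def2-SVP (with p functions on hydrogen) in a conductor-like polarizable continuum model of water. The calculation yields a -50.9 kcal/mol reaction energy between the minima at the two ends of the path, in electronic energy at B3LYP-D3(BJ)/ma-def2-SVP (with p functions on hydrogen) in a conductor-like polarizable continuum model of water.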